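As drawn, `C[O:4][CH:2](C)[O:3][NH2:9]` carries four different things on C2: a hydrogen, a methyl group, the methoxy oxygen O4, and the oxygen O3, which in turn bears the amino nitrogen N9. The hydrogen H9 sits on N9, so it is separated from O4 by the chain N9, O3, C2. The products are `[H]/[N:9]=[O+:3]/[CH-:2]C` and methanol, `C[OH:4]`. Reading the two sides against each other, the methoxy group must leave C2 and must pick up H9 on its way: C2-O4 breaks, N9-H9 breaks, and O4-H9 forms. The fragment that remains is drawn with a negative formal charge on C2 and a positive one on O3, and with a double bond between O3 and N9. At the saddle point the reacting atoms O4, C2, O3, N9 and H9 form a ring of five atoms.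

The whole reaction, `C[O:4][CH:2](C)[O:3][NH2:9]>>[H]/[N:9]=[O+:3]/[CH-:2]C.C[OH:4]`, thus trades a neutral molecule with closed valences for methanol and a charge-separated partner. How high is the barrier for such an elimination, and how does the number respond when the energy is evaluated again at another level? The saddle point and the minima on both sides of it were each optimised once, and every other level is a single point on those structures. For the convention that applies throughout, the level is B3LYP-D3(BJ)/def2-SVP in the gas phase and the energies are given in electronic energy, unless something else is named; a barrier is counted from the minimum at the reactant end of the path.

The shifts come before the absolute values. The nearest relative of the optimisation level is taken up at the start: set against B3LYP-D3(BJ)/def2-SVP, B3LYP/def2-SVP//B3LYP-D3(BJ)/def2-SVP moves the barrier, counted from the minimum at the reactant end of the path, by 0.8 kcal/mol, which counts as about the same, both in electronic energy in the gas phase. Two further levels, each with its own name but sharing a larger basis set, are then considered in turn. For the one, set against B3LYP-D3(BJ)/def2-SVP, M06-2X/def2-TZVP//B3LYP-D3(BJ)/def2-SVP raises the barrier, counted from the minimum at the reactant end of the path, by 6.5 kcal/mol, both in electronic energy in the gas phase. For the other, set against B3LYP-D3(BJ)/def2-SVP, ωB97M-V/def2-TZVP//B3LYP-D3(BJ)/def2-SVP raises the barrier, counted from the minimum at the reactant end of the path, by 4.6 kcal/mol, both in electronic energy in the gas phase.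

What is shown by these three comparisons concerns this saddle point and these levels only; which value is the right one is left open in this discussion.

What, then, are the barriers themselves? In the calculation, on the geometries optimised at B3LYP-D3(BJ)/def2-SVP, the saddle point's and those of the minima on both sides, the barrier in electronic energy above the minimum at the reactant end of the path in the gas phase comes to 55.3 kcal/mol at B3LYP-D3(BJ)/def2-SVP, 56.1 kcal/mol at B3LYP/def2-SVP, 61.8 kcal/mol at M06-2X/def2-TZVP and 59.9 kcal/mol at ωB97M-V/def2-TZVP.

There remains the question of where the path ends relative to its start. The optimisation level yields a 41.9 kcal/mol reaction energy in electronic energy between the minima at the two ends of the path at B3LYP-D3(BJ)/def2-SVP in the gas phase. Its relative gives a 41.5 kcal/mol reaction energy in electronic energy between the minima at the two ends of the path at B3LYP/def2-SVP//B3LYP-D3(BJ)/def2-SVP in the gas phase. Next stands a 49.6 kcal/mol reaction energy in electronic energy between the minima at the two ends of the path at M06-2X/def2-TZVP//B3LYP-D3(BJ)/def2-SVP in the gas phase. The series closes with a 48.8 kcal/mol reaction energy in electronic energy between the minima at the two ends of the path at ωB97M-V/def2-TZVP//B3LYP-D3(BJ)/def2-SVP in the gas phase.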